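`CO[C:4](=[CH2:7])[O:5][CH2:1][C:8]#[C:9]CC#N`

Begin with what you can read off the drawing. C4 carries a methoxy group, the methylene end C7 on a double bond, and O5. O5 links C4 to the methylene C1, and C1 sits on the alkyne carbon C8. The other alkyne carbon, C9, bears a methylene that holds the cyano group. Here is the step as drawn: `CO[C:4](=[CH2:7])[O:5][CH2:1][C:8]#[C:9]CC#N>>CO[C:4]([CH2:7][C:9](CC#N)=[C:8]=[CH2:1])=[O:5]`.

The step drawn here, read from left to right, is a propargyl Claisen-type [3,3]-sigmatropic rearrangement to an allene.

Which bonds must change? Compare the two sides and you see that C7-C9 forms and O5-C1 breaks. In the drawing C4-O5 rises to a double bond, C1-C8 rises to a double bond, C7-C4 drops to a single bond, and C8-C9 drops to a double bond. The calculation has the reacting atoms form a ring of six atoms at the transition state.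

What would you anticipate from the structures alone? You would expect the electrons to shift around that ring in a single event, with no intermediate. The forecaster reasoned that the methoxy group on C4 would lower the barrier. The forecaster reasoned that the linear alkyne carbons would raise it somewhat, and it judged that the group on C9 should matter little. The forecaster concluded that these effects would balance at one definite barrier height. The forecaster expected O5-C1 to change ahead of C7-C9 since that bond should be the weaker one. The forecaster expected an early transition state because the step should release a great deal of energy.

Now walk along the path with me: here the level is B3LYP-D3(BJ)/def2-SVP in the gas phase, energies are told in electronic energy and a barrier is measured from the minimum at the reactant end of the path, save where something else is named. Charges are IAO charges and bond orders are Wiberg bond orders in the IAO basis.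

Keep your eye on C7-C9 and O5-C1. 1% of the way along the stretch of the path in which the bonds change, the electronic energy at B3LYP-D3(BJ)/def2-SVP in the gas phase lies 10.7 kcal/mol above the minimum at the reactant end of the path; C7-C9 measures 2.72 Å (bond order 0.04), O5-C1 measures 1.47 Å (0.87).

Where does the transition state lie? 37% of the stretch of the path in which the bonds change lies before the transition state. As for its position, the blind forecast that the transition state would be early holds: early or late is judged here by the bond orders: on average the two forming and breaking bonds have come 31% of their way at the transition state (early under 40%, late over 60%), which makes it early; the place on the way, in per cent of the stretch, is a second measure.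

How high is the climb? The calculation gives a barrier that comes to 21.9 kcal/mol in electronic energy above the minimum at the reactant end of the path at ωB97M-V/def2-TZVP//B3LYP-D3(BJ)/def2-SVP in the gas phase. Beside it stands a barrier that comes to 17.2 kcal/mol in electronic energy above the minimum at the reactant end of the path at B3LYP-D3(BJ)/def2-SVP in the gas phase. The blind forecast of 27.0 kcal/mol for the barrier in electronic energy above the minimum at the reactant end of the path at B3LYP-D3(BJ)/def2-SVP in the gas phase was 9.8 kcal/mol too high.

Do C7-C9 and O5-C1 change in sequence? The blind forecast that O5-C1 would change before C7-C9 along the path stays open: the calculation does not settle it. Concerning the saddle point itself, at the transition state, C7-C9 and O5-C1 are about equally far along. Along the stretch, C7-C9 has made half of its change by 49% of the stretch of the path in which the bonds change, and O5-C1 has made half of its change by 49% of that stretch.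

Return now to C7-C9 and O5-C1. 77% of the way along the stretch of the path in which the bonds change, the electronic energy at B3LYP-D3(BJ)/def2-SVP in the gas phase lies 8.6 kcal/mol below the minimum at the reactant end of the path; C7-C9 measures 1.75 Å (bond order 0.83), O5-C1 measures 2.08 Å (0.14).

At 77% of that stretch the path is not yet at its end: the energy there lies 35.5 kcal/mol above the minimum at the product end of the path. The step as a whole has a -44.1 kcal/mol reaction energy in electronic energy between the minima at the two ends of the path at B3LYP-D3(BJ)/def2-SVP in the gas phase.

How many stages does the path have? The blind forecast that the path would run in one stage holds: the path runs in one stage.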